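Student: How high is the barrier when `N#CCN=[N+]=[N-]` adds to `C=C(C)COC`, and how does the number depend on the level that is named with it?

Tutor: Begin with the bonds, read from the labelled reaction `N#CC[N:4]=[N+:5]=[N-:7].COC[C:8](C)=[CH2:6]>>COC[C@:8]1(C)[N:4](CC#N)[N:5]=[N:7][CH2:6]1`. N4-C8 forms and N7-C6 forms. N4 is the nitrogen of the azide that carries the cyanomethyl group, and N7 is the terminal nitrogen at the other end of the chain, with N5 between them. C8 is the alkene carbon that holds the methyl group and the methoxymethyl group, and C6 is the methylene end. C8-C6 drops to a single bond, and N4-N5 drops to a single bond as well. The product `COC[C@@:8]1(C)[CH2:6][N:7]=[N:5][N:4]1CC#N` is therefore a ring made of three nitrogens and two carbons, with the cyanomethyl group still on N4. At the saddle point the reacting atoms N4, N5, N7, C6 and C8 form a ring of five atoms.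

The saddle point, the two reactants and the product were all optimised at B3LYP-D3(BJ)/def2-SVP. Every other level is a single point on those structures. Two questions are open. What barrier does each level give? How does each differ from the level of the geometries?

A convention comes before any energy: energies are given in electronic energy at B3LYP-D3(BJ)/def2-SVP in the gas phase, unless something else is named, and a barrier is counted from the separated molecules.

With that settled, the geometry's own level gives a barrier in electronic energy above the separated molecules at B3LYP-D3(BJ)/def2-SVP in the gas phase that comes to 6.5 kcal/mol. The next level in the series yields a barrier in electronic energy above the separated molecules at B3LYP/def2-SVP//B3LYP-D3(BJ)/def2-SVP in the gas phase that comes to 15.9 kcal/mol. Then comes a barrier in electronic energy above the separated molecules at PBE0-D3(BJ)/def2-SVP//B3LYP-D3(BJ)/def2-SVP in the gas phase that comes to 7.0 kcal/mol. A fourth calculation returns a barrier in electronic energy above the separated molecules at M06-2X/6-31G(d)//B3LYP-D3(BJ)/def2-SVP in the gas phase that comes to 9.8 kcal/mol. Beside it stands a barrier in electronic energy above the separated molecules at M06-2X/def2-TZVP//B3LYP-D3(BJ)/def2-SVP in the gas phase that comes to 16.4 kcal/mol. The series closes with a barrier in electronic energy above the separated molecules at ωB97X-D/6-311+G(d,p)//B3LYP-D3(BJ)/def2-SVP in the gas phase that comes to 12.7 kcal/mol.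

Now the energy of the whole step, reactants to product. The starting value is a reaction energy of -35.0 kcal/mol in electronic energy between the separate, relaxed molecules of the two sides at B3LYP-D3(BJ)/def2-SVP in the gas phase. In the same order of levels there follow a reaction energy of -25.6 kcal/mol in electronic energy between the separate, relaxed molecules of the two sides at B3LYP/def2-SVP//B3LYP-D3(BJ)/def2-SVP in the gas phase and a reaction energy of -42.3 kcal/mol in electronic energy between the separate, relaxed molecules of the two sides at PBE0-D3(BJ)/def2-SVP//B3LYP-D3(BJ)/def2-SVP in the gas phase. The next pair is a reaction energy of -42.7 kcal/mol in electronic energy between the separate, relaxed molecules of the two sides at M06-2X/6-31G(d)//B3LYP-D3(BJ)/def2-SVP in the gas phase and a reaction energy of -33.7 kcal/mol in electronic energy between the separate, relaxed molecules of the two sides at M06-2X/def2-TZVP//B3LYP-D3(BJ)/def2-SVP in the gas phase. The remaining entry is a reaction energy of -38.0 kcal/mol in electronic energy between the separate, relaxed molecules of the two sides at ωB97X-D/6-311+G(d,p)//B3LYP-D3(BJ)/def2-SVP in the gas phase.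

What remains is each barrier set against that of the geometry's own level, in the same order. In electronic energy in the gas phase, the change from B3LYP-D3(BJ)/def2-SVP to B3LYP/def2-SVP//B3LYP-D3(BJ)/def2-SVP raises the barrier, counted from the separated molecules, by 9.5 kcal/mol. In electronic energy in the gas phase, the change from B3LYP-D3(BJ)/def2-SVP to PBE0-D3(BJ)/def2-SVP//B3LYP-D3(BJ)/def2-SVP moves the barrier, counted from the separated molecules, by 0.5 kcal/mol, which counts as about the same. In electronic energy in the gas phase, the change from B3LYP-D3(BJ)/def2-SVP to M06-2X/6-31G(d)//B3LYP-D3(BJ)/def2-SVP raises the barrier, counted from the separated molecules, by 3.3 kcal/mol. In electronic energy in the gas phase, the change from B3LYP-D3(BJ)/def2-SVP to M06-2X/def2-TZVP//B3LYP-D3(BJ)/def2-SVP raises the barrier, counted from the separated molecules, by 9.9 kcal/mol. In electronic energy in the gas phase, the change from B3LYP-D3(BJ)/def2-SVP to ωB97X-D/6-311+G(d,p)//B3LYP-D3(BJ)/def2-SVP raises the barrier, counted from the separated molecules, by 6.3 kcal/mol.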